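`CCOC(=O)/[C:2]([CH:11]=[CH2:6])=[CH:7]/[CH:4]=[CH:1]\[CH3:9]>>CCOC(=O)[C:2](=[CH:11]/[CH3:6])/[CH:7]=[CH:4]\[CH:1]=[CH2:9]`

`Fc1ccc(/[C:2]([CH:11]=[CH2:6])=[CH:7]/[CH:4]=[CH:1]\[CH3:9])cc1>>Fc1ccc([C:2](=[CH:11]/[CH3:6])/[CH:7]=[CH:4]\[CH:1]=[CH2:9])cc1`

The two reactions shown share their class: either one, taken from left to right as drawn, is a [1,7]-sigmatropic hydrogen shift.

The ethoxycarbonyl member and the 4-fluorophenyl member share one open chain of seven carbon atoms, in the sequence C6, C11, C2, C7, C4, C1, C9, and one named hydrogen atom, H9. On the left-hand side of each stands a triene with a methylene end at C6 and a methyl end at C9, which carries H9; on the right-hand side stands a triene with a methyl end at C6, which carries the former H9, and a methylene end at C9. The right-hand side has the new H9-C6 bond, and the H9-C9 bond is gone. C11-C6, C7-C2 and C1-C4 each drop to a single bond, while C2-C11, C4-C7 and C9-C1 each rise to a double bond. The one group changed from one member to the other is the substituent on C2: an ethoxycarbonyl group in the ethoxycarbonyl member, a 4-fluorophenyl group in the 4-fluorophenyl member. It stands on C2 on both sides, an atom in two of the bonds that change, two bonds from C6 and four bonds from C9.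

The four reaction energies are electronic energies, computed for the gas phase; reaction energies are ranked with their signs, the more negative being the lower, and not ranked at 1.0 kcal/mol or less apart; both reaction energies are defined alike: the difference between the reactant and the product, each at its lowest located minimum, with the left-hand side subtracted; at neither level is a structure relaxed again: reactants and products stand as optimised at B3LYP-D3(BJ)/def2-SVP.

At B3LYP-D3(BJ)/def2-SVP, 0.6 kcal/mol is computed as the reaction energy of the ethoxycarbonyl member, 1.6 kcal/mol as that of the 4-fluorophenyl member; neither is named as the lower, since 1.0 kcal/mol is too close to call.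

Taken at ωB97M-V/def2-TZVP, the reaction energy is -2.1 kcal/mol in the ethoxycarbonyl member's case and 1.0 kcal/mol in the 4-fluorophenyl member's: the ethoxycarbonyl member is lower in reaction energy by 3.1 kcal/mol.

The difference, the 4-fluorophenyl member's reaction energy less the ethoxycarbonyl member's, is itself a reaction energy: that of a formal exchange, the 4-fluorophenyl member's reaction run forwards and the ethoxycarbonyl member's run backwards.

The step from B3LYP-D3(BJ)/def2-SVP to ωB97M-V/def2-TZVP changes the reaction energy of the ethoxycarbonyl member by -2.7 kcal/mol and that of the 4-fluorophenyl member by -0.6 kcal/mol; the difference reads +1.0 kcal/mol at B3LYP-D3(BJ)/def2-SVP and +3.1 kcal/mol at ωB97M-V/def2-TZVP and so changes by 2.1 kcal/mol.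

In this class, where 164 pairs of 66 reactions are counted, signs aside, the median is 0.7 kcal/mol for a reaction energy's shift and 1.2 kcal/mol for a difference's change, and 2.3 kcal/mol bounds the change in eight pairs out of ten; a lower member is named at B3LYP-D3(BJ)/def2-SVP in 96 pairs; at ωB97M-V/def2-TZVP that member stays lower in 80, gives way in none, and the call is too close in 16; this pair was itself counted.

For one more pair from the class, no correction is applied: the difference at B3LYP-D3(BJ)/def2-SVP is taken over at ωB97M-V/def2-TZVP, and eight times out of ten that misses by 2.3 kcal/mol or less; in 80 of the 96 ranked pairs the lower member stays the same; in this class one reaction energy alone shifts no more than a difference changes: 0.7 kcal/mol against 1.2 kcal/mol in the median; agreement between the two settings is counted; the accuracy of either level is a separate matter.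

Held against that rule, this pair's difference changes by 2.1 kcal/mol, within the rule's 2.3 kcal/mol; the call is too close at B3LYP-D3(BJ)/def2-SVP; at ωB97M-V/def2-TZVP the lower reaction energy belongs to the ethoxycarbonyl member.

How often such an estimate holds was counted on some computed cases of the class; for further cases it may hold less often.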